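`C[C@@H:8]1[CH2:9][C:4](c2cccnc2)=[N:7]1`

The bonds at stake are C9-C8, C9-C4, N7-C8 and C4-N7, in the reaction as drawn: `C[C@@H:8]1[CH2:9][C:4](c2cccnc2)=[N:7]1>>C/[CH:8]=[N:7]/[C:4](c1cccnc1)=[CH2:9]`. The left-hand structure holds a four-membered ring. Within it, the methyl group stands on C8 and the pyridine ring on C4. C9-C8 breaks, and the ring opens. C9-C4 rises to a double bond, N7-C8 rises to a double bond, and C4-N7 drops to a single bond. The right-hand structure is an open chain, with C8 carrying the methyl group and C4 carrying the pyridine ring and the terminal methylene C9. The step drawn here, read from left to right, is a four-electron ring opening of a 1-azetine.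

How high is the saddle point of this opening? What becomes of that figure when the kind of energy changes, when other levels are applied to the same geometries, or when a continuum solvent is added? And where does the path end, relative to the four-membered ring?

What follows is electronic energy at ωB97M-V/def2-TZVP on geometries from B3LYP-D3(BJ)/def2-SVP in the gas phase wherever nothing else is named, with each barrier counted from the reactant at its lowest located minimum. The opening of the ring meets a 34.9 kcal/mol barrier in electronic energy above the reactant at its lowest located minimum at ωB97M-V/def2-TZVP//B3LYP-D3(BJ)/def2-SVP in the gas phase.

The bare electronic energy is only the starting point. Zero-point energy is the vibrational energy that a molecule keeps even in its ground vibrational state, and each structure has its own amount. With this term included, the step has a 32.8 kcal/mol barrier in electronic energy with zero-point energy above the reactant at its lowest located minimum at ωB97M-V/def2-TZVP//B3LYP-D3(BJ)/def2-SVP in the gas phase. Enthalpy is the next kind, and the opening shows a 32.9 kcal/mol barrier in enthalpy above the reactant at its lowest located minimum at ωB97M-V/def2-TZVP//B3LYP-D3(BJ)/def2-SVP in the gas phase. Free energy comes next, with a 32.5 kcal/mol barrier in free energy (harmonic, 1 atm) above the reactant at its lowest located minimum at ωB97M-V/def2-TZVP//B3LYP-D3(BJ)/def2-SVP in the gas phase. The standard state is a further setting of this kind, and the step then has a 32.5 kcal/mol barrier in free energy (harmonic, 1 M) above the reactant at its lowest located minimum at ωB97M-V/def2-TZVP//B3LYP-D3(BJ)/def2-SVP in the gas phase. What does the treatment of the low modes do? The calculation gives a 32.5 kcal/mol barrier in free energy (low modes after Grimme, 1 M) above the reactant at its lowest located minimum at ωB97M-V/def2-TZVP//B3LYP-D3(BJ)/def2-SVP in the gas phase.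

The geometries now stay fixed while the level changes. On the geometries optimised at B3LYP-D3(BJ)/def2-SVP, the saddle point's and those of the minima on both sides, the barrier in electronic energy above the reactant at its lowest located minimum in the gas phase comes to 32.1 kcal/mol at B3LYP-D3(BJ)/def2-SVP, 36.3 kcal/mol at M06-2X/6-31G(d), 33.7 kcal/mol at PBE0-D3(BJ)/def2-TZVP, 36.0 kcal/mol at ωB97X-D/def2-TZVP and 34.9 kcal/mol at ωB97M-V/def2-TZVP.

Continuum models of solvent come last. In the first case, going from the gas phase to the SMD (solvation model based on density) continuum model of acetonitrile at B3LYP-D3(BJ)/def2-SVP, in electronic energy, moves the barrier, counted from the reactant at its lowest located minimum, by 0.8 kcal/mol, which counts as about the same. In the second, going from the gas phase to the SMD (solvation model based on density) continuum model of toluene at B3LYP-D3(BJ)/def2-SVP, in electronic energy, moves the barrier, counted from the reactant at its lowest located minimum, by 0.7 kcal/mol, which counts as about the same.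

The step has a -0.8 kcal/mol reaction energy in electronic energy between the minima at the two ends of the path at ωB97M-V/def2-TZVP//B3LYP-D3(BJ)/def2-SVP in the gas phase. It shows a -4.8 kcal/mol reaction energy in electronic energy between the minima at the two ends of the path at B3LYP-D3(BJ)/def2-SVP in the gas phase.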